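`CC(C)/[CH:8]=[S+:7]/[O-:2].CCO[C:1](C)=[CH2:9]>>CCO[C@:1]1(C)[O:2][S:7][C@@H:8](C(C)C)[CH2:9]1`

`CC(C)/[CH:8]=[S+:7]/[O-:2].CC[C:1](C)=[CH2:9]>>CC[C@@:1]1(C)[O:2][S:7][C@H:8](C(C)C)[CH2:9]1`

The pair shown is made of two reactions of a single class: from left to right as drawn, a 1,3-dipolar cycloaddition of a sulfine (a thiocarbonyl oxide) to an alkene each time.

One swap separates the two drawings: the ethoxy member has an ethoxy group on C1 where the ethyl member has an ethyl group. Two molecules stand on the left of each reaction. One is the sulfine, identical in both members: C8 carries an isopropyl group and a hydrogen and has a double bond to S7, and S7 carries a positive formal charge and is bonded to O2, which carries a negative one. The other is the alkene, with a methylene end at C9 double-bonded to C1, and C1 bearing a methyl group and the varied group. On the right stands one molecule, a five-membered ring running C1, O2, S7, C8, C9 and back to C1. Two bonds are new there: C8-C9 and O2-C1. Nothing is cut outright: C8-S7 drops to a single bond, C9-C1 drops to a single bond, and the formal charges on S7 and O2 are gone. The varied group sits directly on C1 on both sides, an atom whose bonds change. The atom attached to C1 is the group's oxygen in the ethoxy member and the group's methylene carbon in the ethyl member.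

In the solvent model no structure is relaxed again: reactants and products stand as optimised in the gas phase; neither the kind of energy nor the level changes: each number is an electronic reaction energy at B3LYP-D3(BJ)/def2-SVP; for both members the reaction energy is taken between the separate, relaxed molecules of the two sides, right-hand side less left-hand side; reaction energies are ranked with their signs, the more negative being the lower, and not ranked at 1.0 kcal/mol or less apart. The reaction energies in the gas phase are -48.8 kcal/mol (the ethoxy member) and -47.0 kcal/mol (the ethyl member); the difference comes to 1.8 kcal/mol, and the lower value belongs to the ethoxy member. In a conductor-like polarizable continuum model of toluene the reaction energy of the ethoxy member is -46.8 kcal/mol and that of the ethyl member -45.4 kcal/mol; the difference comes to 1.4 kcal/mol, and the lower value belongs to the ethoxy member. On paper, the ethyl member's reaction forwards and the ethoxy member's backwards add up to an exchange, whose energy is the ethyl member's reaction energy less the ethoxy member's. The ethoxy member's reaction energy shifts by +2.0 kcal/mol between the gas phase and the conductor-like model of toluene; the ethyl member's shifts by +1.6 kcal/mol; that takes the difference from +1.8 kcal/mol to +1.4 kcal/mol: a change of 0.4 kcal/mol. In this class, where 480 pairs of 376 reactions are counted, 0.3 kcal/mol is the median size of a difference's change, 1.8 kcal/mol that of a reaction energy's shift; in eight pairs out of ten the change is 0.5 kcal/mol or less; ranking is possible in the gas phase for 374 pairs: in the conductor-like model of toluene the ranking comes out the same in 364, opposite in none, too close to call in 10; that count includes this pair. In the case of one more pair from this class, estimate the difference in the conductor-like model of toluene by the one in the gas phase; eight times out of ten the two lie within 0.5 kcal/mol; in 364 of the 374 ranked pairs the lower member stays the same; single reaction energies are shifted at least twice as much, 1.8 kcal/mol against 0.3 kcal/mol in the median; what is measured is the change of medium, not the error of the continuum model. For this pair the rule is off by 0.4 kcal/mol, a miss within the 0.5 kcal/mol that covers eight pairs in ten; in the gas phase as in the conductor-like model of toluene, the lower reaction energy belongs to the ethoxy member.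

How often such an estimate holds was counted on some computed cases of the class; for further cases it may hold less often.

A basis as small as def2-SVP describes oxidised sulfur poorly. The gas-phase reaction energies are better taken from ωB97M-V/def2-TZVP, which on the same geometries gives -40.1 kcal/mol for the ethoxy member and -38.7 kcal/mol for the ethyl member.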